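Which bonds change in the step `Fc1cc(F)cc([C:4]#[N+:8][S-:2])c1.FC(F)(F)[C:3]#[CH:6]>>Fc1cc(F)cc(-[c:4]2[n:8][s:2][cH:6][c:3]2C(F)(F)F)c1`, what does its transition state look like, and how high is its barrier?

C4 carries a phenyl ring with two fluorine atoms and is bonded to N8, and N8 is bonded to the terminal S2. C3 carries the trifluoromethyl group, and C6 carries a hydrogen. Partner A is `Fc1cc(F)cc([C:4]#[N+:8][S-:2])c1`, which bears S2, C4 and N8, and partner B is `[CH:6]#[C:3]C(F)(F)F`, which bears C3 and C6. The step drawn here, read from left to right, is a 1,3-dipolar cycloaddition of a nitrile sulfide to an alkyne.

Two bonds form, C4-C3 and S2-C6. Both C4-N8 and C3-C6 are drawn as triple bonds on the left and stand as ring bonds on the right. The product holds a five-membered ring. For all talk of how far a bond has changed, the bond orders are of Wiberg's kind, in the IAO basis, at B3LYP-D3(BJ)/def2-SVP.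

The forecaster reasoned that a nucleophile would prefer C6 because a developing negative charge should sit on C3 beside the trifluoromethyl group. It reasoned that the sulfur end would be the soft, electron-rich terminus and would donate its lone pair into the alkyne at C6. The forecaster concluded that S2-C6 would be further along in bond order than C4-C3 at the transition state. It guessed a distance for each forming bond, and it expected the sulfur-carbon contact to be the longer because such a bond should be intrinsically long. The forecaster expected the loss of translational and rotational freedom to add an entropic cost to the free-energy barrier.

What does the transition state look like? The optimised structure has 2.42 Å for C4-C3 and 2.62 Å for S2-C6 at the transition state. For the carbon-carbon contact, the forecast of 2.30 Å for C4-C3 is 0.12 Å shorter than the calculated value and counts as a hit. The forecast of 2.40 Å for S2-C6 is 0.22 Å shorter than the calculated value. Beside these stand C4-C3 at 1.45 Å at the product end of the path and S2-C6 at 1.71 Å.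

How far has each bond come? The new contacts carry a C4-C3 bond order of 0.19 at the transition state and an S2-C6 bond order of 0.27. The drawn triple bonds show a C4-N8 bond order of 2.20 and a C3-C6 bond order of 2.59. C4-C3 has made 16% of its change in bond order, and S2-C6 has made 21% of its change in bond order. On average the two forming bonds stand at 19% of their change in bond order. The blind forecast that S2-C6 would be further along than C4-C3 at the transition state has the numbers leaning in its favour: they put S2-C6 ahead, though not by enough on every measure for a firm call. The saddle point has a synchronicity of 0.86 at the transition state. The transition state is early, and the path runs in one stage.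

How high is the barrier? Energies are given in free energy (harmonic, 1 atm) at M06-2X/def2-TZVP//B3LYP-D3(BJ)/def2-SVP in the gas phase, unless something else is named, and a barrier is counted from the separated molecules. The climb comes out as a barrier of 20.3 kcal/mol in free energy (harmonic, 1 atm) above the separated molecules at M06-2X/def2-TZVP//B3LYP-D3(BJ)/def2-SVP in the gas phase. The blind forecast of 21.0 kcal/mol for the barrier in free energy (harmonic, 1 atm) above the separated molecules at M06-2X/def2-TZVP//B3LYP-D3(BJ)/def2-SVP in the gas phase lies 0.7 kcal/mol over the calculated value and counts as a hit.

What does it cost, in electronic energy, to bend each partner into shape? The 11.2 kcal/mol of electronic energy to distort partner A, the 9.5 kcal/mol of electronic energy to distort partner B and the electronic interaction energy of -17.4 kcal/mol between them add up to the barrier of 3.3 kcal/mol in electronic energy above the separated molecules at B3LYP-D3(BJ)/def2-SVP in the gas phase.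

Where does the step end? The calculation closes the step with a -68.8 kcal/mol reaction energy in free energy (harmonic, 1 atm) between the separate, relaxed molecules of the two sides at M06-2X/def2-TZVP//B3LYP-D3(BJ)/def2-SVP in the gas phase.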